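`CC(C)/[CH:1]=[S+:4]/[O-:6].C1CC1[C:7]#[CH:9]`

As a synthetic chemist, I start with what sits on the reacting atoms. C1 carries an isopropyl group and one hydrogen and is double-bonded to S4, and S4 carries O6. On the other partner, C7 of the triple bond carries a cyclopropyl ring, and C9 at the end of the triple bond carries a hydrogen. The reaction as drawn is `CC(C)/[CH:1]=[S+:4]/[O-:6].C1CC1[C:7]#[CH:9]>>CC(C)[C@@H:1]1[S:4][O:6][C:7](C2CC2)=[CH:9]1`. The step drawn here, read from left to right, is a 1,3-dipolar cycloaddition of a sulfine (a thiocarbonyl oxide) to an alkyne.

Two bonds form, C1-C9 and O6-C7. C1-C9 joins the carbon with the isopropyl group to the end carbon of the alkyne, and O6-C7 joins the oxygen to the carbon with the cyclopropyl ring. The product has a five-membered ring made of C1, S4, O6, C7 and C9. At the saddle point, the reacting atoms form a ring of five atoms. The saddle point and the minima on both sides were optimised at B3LYP-D3(BJ)/def2-SVP, and each other level here is a single point on those geometries.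

Anyone planning this reaction has two questions. How high is the barrier to this step? And how far does that number differ from level to level, with the structures left as they are?

The level is B3LYP-D3(BJ)/def2-SVP in the gas phase and the energies are given in electronic energy, unless something else is named; a barrier is counted from the separated molecules. The geometry's own level has a barrier of 10.4 kcal/mol in electronic energy above the separated molecules at B3LYP-D3(BJ)/def2-SVP in the gas phase. The next single point on those geometries brings a barrier of 17.6 kcal/mol in electronic energy above the separated molecules at B3LYP-D3(BJ)/def2-TZVP//B3LYP-D3(BJ)/def2-SVP in the gas phase. A further single point on the same structures gives a barrier of 17.9 kcal/mol in electronic energy above the separated molecules at ωB97X-D/6-311+G(d,p)//B3LYP-D3(BJ)/def2-SVP in the gas phase. The last of the single points gives a barrier of 22.6 kcal/mol in electronic energy above the separated molecules at ωB97X-D/def2-TZVP//B3LYP-D3(BJ)/def2-SVP in the gas phase.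

How much energy does the step release? The geometry's own level has a reaction energy in electronic energy between the separate, relaxed molecules of the two sides at B3LYP-D3(BJ)/def2-SVP in the gas phase that comes to -66.7 kcal/mol. The next single point has a reaction energy in electronic energy between the separate, relaxed molecules of the two sides at B3LYP-D3(BJ)/def2-TZVP//B3LYP-D3(BJ)/def2-SVP in the gas phase that comes to -47.3 kcal/mol. A further one has a reaction energy in electronic energy between the separate, relaxed molecules of the two sides at ωB97X-D/6-311+G(d,p)//B3LYP-D3(BJ)/def2-SVP in the gas phase that comes to -61.7 kcal/mol. The last one has a reaction energy in electronic energy between the separate, relaxed molecules of the two sides at ωB97X-D/def2-TZVP//B3LYP-D3(BJ)/def2-SVP in the gas phase that comes to -52.0 kcal/mol.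

Now back to the barrier, level by level, against the level of the geometry. Set against B3LYP-D3(BJ)/def2-SVP, B3LYP-D3(BJ)/def2-TZVP//B3LYP-D3(BJ)/def2-SVP raises the barrier, counted from the separated molecules, by 7.2 kcal/mol, both in electronic energy in the gas phase. Next, set against B3LYP-D3(BJ)/def2-SVP, ωB97X-D/6-311+G(d,p)//B3LYP-D3(BJ)/def2-SVP raises the barrier, counted from the separated molecules, by 7.5 kcal/mol, both in electronic energy in the gas phase. Lastly, set against B3LYP-D3(BJ)/def2-SVP, ωB97X-D/def2-TZVP//B3LYP-D3(BJ)/def2-SVP raises the barrier, counted from the separated molecules, by 12.3 kcal/mol, both in electronic energy in the gas phase.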